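Seeing `[CH3:3][CH2:9][O:4][C:5](O)(O)[OH:2]` set beside carbonic acid, formaldehyde and methane, the forecaster pictured one cyclic fragmentation. The reacting atoms H2, O2, C5, O4, C9 and C3 can be drawn as a ring of six atoms, and that is plain from the structures. H2 sits on O2, C5 carries O2 and O4, O4 is bonded to C9, and C9 bears the methyl carbon C3. For the products to appear, O2-H2 breaks, C5-O4 breaks, C9-C3 breaks, and C3-H2 forms.

What would have to be known to put a height on such a step? The forecaster reasoned that the departure of the carbonic acid fragment should be the easy part. It thought that the hydroxyl groups on C5 would support the carbonyl group as it develops. The difficulty was expected elsewhere. The forecaster judged a methyl carbon to be a poor acceptor for a hydrogen atom, with nothing that would pull H2 toward it. It reasoned that the ethyl carbon-carbon bond would have no substituent at either end to help its cleavage. The forecaster concluded that the barrier should lie above those of related fragmentations that hand their hydrogen to oxygen. It argued that the two hard events would shape the saddle point, so the geometry should stand midway between the two ends. The forecaster expected the new bond to hydrogen to be partly made and the carbon-carbon bond to be stretched.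

Now to the calculation, and to geometry before energy. How long is the bond from the methyl carbon to the migrating hydrogen? The optimised saddle point has C3-H2 measuring 1.39 Å at the transition state, against C3-H2 measuring 1.10 Å at the product end of the path. The blind forecast of 1.45 Å for C3-H2 at the transition state was 0.06 Å too long, which counts as a hit. The hydrogen has to leave O2 as well, and there the structure shows O2-H2 measuring 1.23 Å, with O2-H2 measuring 0.97 Å at the reactant end of the path as the starting value.

What of the carbon-carbon bond? It starts with C9-C3 measuring 1.52 Å, and the saddle point brings C9-C3 measuring 2.04 Å at the transition state. On this distance, the forecast of 2.05 Å for C9-C3 was 0.01 Å too long, which counts as a hit. And the bond to the leaving oxygen? The optimised structures have C5-O4 measuring 1.39 Å at the reactant end of the path and then C5-O4 measuring 1.92 Å at the transition state.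

Lengths alone do not say how far a bond has come; for that a measure of bonding is needed. Here the charges are IAO charges and the bond orders are of Wiberg's kind, in the IAO basis, at B3LYP-D3(BJ)/def2-SVP. By that measure, C3-H2 stands at 39% of its change in bond order at the transition state, and O2-H2 stands at 50% of its change in bond order. For the two heavy-atom bonds, C5-O4 stands at 66% of its change in bond order, and C9-C3 stands at 54% of its change in bond order. One comparison can be stated: at the transition state, C3-H2 is less advanced than C5-O4. The two bonds that become carbonyl groups show a C5-O2 bond order of 1.33 at the transition state and a C9-O4 bond order of 1.42. As for the course of the changes, along the path the bonds change in one stage. Over the whole set, on average the four forming and breaking bonds stand at 52% of their change in bond order at the transition state. Where does that place the saddle point? The blind forecast that the transition state would be central holds: this is a central transition state.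

Does charge gather on the methyl carbon as it takes up the hydrogen? The calculation assigns a charge of -0.40 e on C3 at the reactant end of the path and a charge of -0.58 e on C3 at the transition state. For the hydrogen itself it has a charge of 0.36 e on H2 at the reactant end of the path and a charge of 0.30 e on H2 at the transition state.

The last question is how high the step lies, and an energy needs its convention: energies are given in electronic energy at M06-2X/def2-TZVP//B3LYP-D3(BJ)/def2-SVP in the gas phase, unless something else is named, and a barrier is counted from the minimum at the reactant end of the path. Between the two ends the path has a reaction energy in electronic energy between the minima at the two ends of the path at M06-2X/def2-TZVP//B3LYP-D3(BJ)/def2-SVP in the gas phase that comes to 12.0 kcal/mol. How does the height depend on the functional? One answer is a barrier of 66.1 kcal/mol in electronic energy above the minimum at the reactant end of the path at B3LYP-D3(BJ)/def2-SVP in the gas phase. A second is a barrier of 72.0 kcal/mol in electronic energy above the minimum at the reactant end of the path at ωB97M-V/def2-TZVP//B3LYP-D3(BJ)/def2-SVP in the gas phase. The third is a barrier of 73.6 kcal/mol in electronic energy above the minimum at the reactant end of the path at M06-2X/def2-TZVP//B3LYP-D3(BJ)/def2-SVP in the gas phase. Against that value, the blind forecast of 68.0 kcal/mol for the barrier in electronic energy above the minimum at the reactant end of the path at M06-2X/def2-TZVP//B3LYP-D3(BJ)/def2-SVP in the gas phase was 5.6 kcal/mol too low.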